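`Cl[C:3]([CH:7]=[CH2:2])=[CH2:6].CNC(=O)[CH:8]=[CH2:1]`

Both reactions join a diene to a shared partner, `[CH2:1]=[CH:8]C(=O)NC`, whose amide group sits on C8, one of the two atoms of that partner that take a new bond. The diene carries a halogen on C3: chlorine in `[CH2:2]=[CH:7][C:3](=[CH2:6])Cl`, which gives the chloro member, and fluorine in `[CH2:2]=[CH:7][C:3](=[CH2:6])F`, which gives the fluoro member. That is the one change. C3 is no end of either new bond. It stands directly next to C6, and C6-C8 forms as one of the two new bonds. C2-C1 forms at the other end of the diene, and these two bonds close a six-membered ring. In the same step, C3-C6, C2-C7 and C1-C8 drop to single bonds and C7-C3 rises to a double bond.

What should a halogen in that position do to the barrier? The forecaster reasoned that the reaction runs on the diene giving electron density to the amide partner. It expected a diene that donates well to have the lower barrier. The forecaster thought that fluorine would pull electron density strongly through the bonds and weaken that donation. It judged that the lone-pair return of fluorine would be outweighed by this pull. Chlorine should pull much less through the bonds. A more polarizable chlorine should also accommodate the charge shift in the transition state more easily. The forecaster expected the chloro member to have the lower barrier and guessed the size of the gap as well.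

Energies are given in electronic energy at ωB97M-V/def2-TZVP//B3LYP-D3(BJ)/def2-SVP in the gas phase, unless something else is named, and a barrier is counted from the separated molecules. The members are compared by their endo transition states, and the exo ones are left out. The blind forecast that the chloro member would have the lower barrier holds: the barrier in electronic energy above the separated molecules at ωB97M-V/def2-TZVP//B3LYP-D3(BJ)/def2-SVP in the gas phase for the fluoro member, 19.3 kcal/mol, is higher than that for the chloro member, 18.0 kcal/mol. On the size of the difference, the blind forecast of 1.5 kcal/mol for the gap by which the chloro member would lie below the other, both barriers taken in electronic energy above the separated molecules at ωB97M-V/def2-TZVP//B3LYP-D3(BJ)/def2-SVP in the gas phase, came out 0.2 kcal/mol too large, which counts as a hit. Between the two members, the barrier in electronic energy above the separated molecules at ωB97M-V/def2-TZVP//B3LYP-D3(BJ)/def2-SVP in the gas phase of the chloro member lies 1.3 kcal/mol below that of the fluoro member.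

What do the two new bonds look like at each transition state? The halogen stands next to C6. The bonds to read are C6-C8 and C2-C1, for the chloro member and then for the fluoro member. C2-C1 at the transition state of the chloro member, 2.15 Å, is shorter than C6-C8, 2.38 Å. C6-C8 at the transition state of the fluoro member, 2.40 Å, is longer than C2-C1, 2.12 Å.

How far have the bonds changed, and how evenly? Bond orders are Wiberg bond orders in the IAO basis, at B3LYP-D3(BJ)/def2-SVP. The two members are about the same in the C2-C1 distance, the C6-C8 distance, the mean share of their change in bond order that the two forming bonds have made and the synchronicity, all at the transition state. As for the place on the path, the transition state is early in both members.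

Where does the step end? Both products keep the halogen on C3, now at the double bond C7-C3, and the amide group on C8. The reaction energy in electronic energy between the separate, relaxed molecules of the two sides at ωB97M-V/def2-TZVP//B3LYP-D3(BJ)/def2-SVP in the gas phase for the fluoro member, -47.3 kcal/mol, and that for the chloro member, -48.3 kcal/mol, are about the same.

One question remains: what do the barriers look like at the level that supplied the geometries? For that level, the barrier in electronic energy above the separated molecules at B3LYP-D3(BJ)/def2-SVP in the gas phase for the chloro member, 11.0 kcal/mol, is lower than that for the fluoro member, 12.4 kcal/mol.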